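Which groups sit on the reacting atoms? The azide `Fc1cccc([N:2]=[N+:4]=[N-:5])c1` has three nitrogens in a row. N2 carries the aryl ring, whose fluorine stands meta to the azide, N4 is the central nitrogen, and N5 is the terminal nitrogen with no substituent. The alkyne `FC(F)C[C:1]#[CH:7]` has a triple bond C1-C7. C1 carries the difluoroethyl group, and C7 carries a hydrogen.

Which bonds can form? Each end of the azide needs one alkyne carbon, and the alkyne can be turned two ways. On the substituted carbon at terminal nitrogen path, drawn as `Fc1cccc([N:2]=[N+:4]=[N-:5])c1.FC(F)C[C:1]#[CH:7]>>Fc1cccc(-[n:2]2[n:4][n:5][c:1](CC(F)F)[cH:7]2)c1`, N2-C7 and N5-C1 form. Its product `Fc1cccc(-[n:2]2[cH:7][c:1](CC(F)F)[n:5][n:4]2)c1` has the difluoroethyl group on the ring carbon bonded to N5 and a hydrogen on the ring carbon bonded to N2. On the substituted carbon at substituted nitrogen path, drawn as `Fc1cccc([N:2]=[N+:4]=[N-:5])c1.FC(F)C[C:1]#[CH:7]>>Fc1cccc(-[n:2]2[n:4][n:5][cH:7][c:1]2CC(F)F)c1`, N2-C1 and N5-C7 form. Its product `Fc1cccc(-[n:2]2[n:4][n:5][cH:7][c:1]2CC(F)F)c1` has the difluoroethyl group on the ring carbon bonded to N2 and a hydrogen on the ring carbon bonded to N5. Two bonds form on each path, and both products hold a five-membered ring of three nitrogens and two carbons.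

How should the turn of the alkyne matter? The forecaster reasoned that the azide would be the more electron-rich partner, and mistook N5 for its more nucleophilic end, which in an azide is the substituted nitrogen, N2. It thought that the fluorines would make C7 the more electrophilic alkyne carbon. From these premises, the forecaster argued that pairing N5 with C7 would give the substituted carbon at substituted nitrogen path a slight electronic edge. It thought that the intervening methylene would keep this preference small. The forecaster pictured the aryl ring and the difluoroethyl group brushing against each other on that same path. It reasoned that the other path would keep only a hydrogen next to the aryl ring. The forecaster judged that the two effects would pull in opposite directions and nearly cancel.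

The level is ωB97M-V/def2-TZVP//B3LYP-D3(BJ)/def2-SVP in the gas phase, the energies are given in electronic energy and a barrier is counted from the separated molecules, unless something else is named. The blind forecast that the two barriers would come out about the same holds: the barrier in electronic energy above the separated molecules at ωB97M-V/def2-TZVP//B3LYP-D3(BJ)/def2-SVP in the gas phase on the substituted carbon at terminal nitrogen path, 19.8 kcal/mol, and that on the substituted carbon at substituted nitrogen path, 19.7 kcal/mol, are about the same.

What do the two transition states look like? Take the path that joins C1 to N5, and ask how long its two forming bonds are in the optimised structure. N2-C7 at the transition state of the substituted carbon at terminal nitrogen path, 2.19 Å, and N5-C1, 2.17 Å, are about the same.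

Now take the path that joins C1 to N2, and ask the same question. N5-C7 at the transition state of the substituted carbon at substituted nitrogen path, 2.09 Å, is shorter than N2-C1, 2.26 Å.

How far have the forming bonds come at these two points? Bond orders are Wiberg bond orders in the IAO basis, at B3LYP-D3(BJ)/def2-SVP. The mean share of their change in bond order that the two forming bonds have made at the transition state of the substituted carbon at terminal nitrogen path, 22%, and that at the transition state of the substituted carbon at substituted nitrogen path, 23%, are about the same. The transition state is early in both paths.

How evenly do the two bonds of each path grow? Within the path that joins C1 to N5, the calculation compares the two bonds directly. N5-C1 and N2-C7 are about equally far along at the transition state of the substituted carbon at terminal nitrogen path. Across the two paths, one number measures this evenness. The synchronicity at the transition state of the substituted carbon at terminal nitrogen path, 0.99, is larger than that at the transition state of the substituted carbon at substituted nitrogen path, 0.88.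

Do the barriers separate the two paths? The barrier in electronic energy above the separated molecules at ωB97M-V/def2-TZVP//B3LYP-D3(BJ)/def2-SVP in the gas phase of the substituted carbon at substituted nitrogen path and that of the substituted carbon at terminal nitrogen path lie 0.1 kcal/mol apart, which counts as about the same. The substituted carbon at substituted nitrogen path and the substituted carbon at terminal nitrogen path lie too close to name a winner.

What about the two products, with the difluoroethyl group in its two different ring positions? The reaction energy in electronic energy between the separate, relaxed molecules of the two sides at ωB97M-V/def2-TZVP//B3LYP-D3(BJ)/def2-SVP in the gas phase on the substituted carbon at terminal nitrogen path, -73.0 kcal/mol, is lower than that on the substituted carbon at substituted nitrogen path, -70.6 kcal/mol.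

One question remains: what do the barriers look like with the method that supplied the geometries? The barrier in electronic energy above the separated molecules at B3LYP-D3(BJ)/def2-SVP in the gas phase on the substituted carbon at terminal nitrogen path, 13.7 kcal/mol, and that on the substituted carbon at substituted nitrogen path, 13.8 kcal/mol, are about the same.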